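`Cl[C:8]#[N+:1][O-:5].c1ccc(/[CH:4]=[N:6]/C2CC2)cc1`

One atom carries the difference. The group on C8 is a chlorine in one member and a hydrogen in the other, and the rest of the pair is identical. The chloro member runs like this: `Cl[C:8]#[N+:1][O-:5].c1ccc(/[CH:4]=[N:6]/C2CC2)cc1>>Cl[C:8]1=[N:1][O:5][C@H:4](c2ccccc2)[N:6]1C1CC1`. The hydrogen member has `C#[N+][O-]` in place of the chlorinated molecule, with the same partner, `C(=N\C1CC1)/c1ccccc1`.

I read the drawing. C8 bonds to N6, and O5 bonds to C4. Two bonds form. N6-C4 drops to a single bond, and C8-N1 drops from a triple to a double bond. C8, N1, O5, C4 and N6 end up in a five-membered ring. The phenyl group stays on C4 and the cyclopropyl group stays on N6.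

Where does the changed group sit? Directly on C8, an atom that gains a bond. The change stands on a reacting atom.

Now my questions. What does the group do to the barrier? How far has each new bond come at the transition state? What charge sits on C8 there? Where does the step end?

I fix my setting for energies. The setting, unless another is named: electronic energy, ωB97M-V/def2-TZVP//B3LYP-D3(BJ)/def2-SVP, the gas phase, with a barrier measured from the separated molecules. Now the barrier. In the calculation, from the hydrogen member to the chloro member the barrier in electronic energy above the separated molecules at ωB97M-V/def2-TZVP//B3LYP-D3(BJ)/def2-SVP in the gas phase goes down by 5.1 kcal/mol, from 13.7 kcal/mol to 8.6 kcal/mol.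

On to the transition states. For bonds and charges I need a convention too: the charges are IAO charges and the bond orders are of Wiberg's kind, in the IAO basis, at B3LYP-D3(BJ)/def2-SVP.

The group sits on C8. The bond I take now is the one C8 makes, C8-N6. I want its progress at each saddle point. C8-N6 has covered 32% of the way to its product bond order at the transition state of the hydrogen member, while C8-N6 has covered 27% of the way to its product bond order at the transition state of the chloro member.

Then the other new bond, O5-C4. I can rank the pair in the chloro member. At the transition state of the chloro member, C8-N6 is further along than O5-C4.

Back to the atom that carries the group. The charge on C8 at the transition state of the hydrogen member, -0.10 e, is more negative than that at the transition state of the chloro member, -0.02 e.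

What about O5, N6, C4 and the share of O5-C4? The two members are about the same in the share of its change in bond order that O5-C4 has made, the charge on O5, the charge on N6 and the charge on C4, all at the transition state.

Where on the path do these saddle points stand? The transition state is early in both members.

Where does the step end? By the computed energies, the reaction energy in electronic energy between the separate, relaxed molecules of the two sides at ωB97M-V/def2-TZVP//B3LYP-D3(BJ)/def2-SVP in the gas phase for the chloro member, -53.0 kcal/mol, is lower than that for the hydrogen member, -42.2 kcal/mol.

I end with the barrier once more, from the geometry calculation: the barrier in electronic energy above the separated molecules at B3LYP-D3(BJ)/def2-SVP in the gas phase for the chloro member, 3.7 kcal/mol, is lower than that for the hydrogen member, 10.3 kcal/mol.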